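Take the step as drawn, and read the groups at its reacting atoms straight off the structures: `C[C:1]1=[C:9](c2c(F)c(F)c(F)c(F)c2F)[CH2:4][O:5][S@:8](=O)[CH2:6]1>>C[C:1]([C:9](c1c(F)c(F)c(F)c(F)c1F)=[CH2:4])=[CH2:6].O=[S:8]=[O:5]`. As drawn, from left to right, this step is a retro-hetero-Diels-Alder loss of sulfur dioxide from a sultine to a diene. What do you find on the two carbons of the ring's double bond? C1 carries a methyl group, and C9 carries a pentafluorophenyl group, a benzene ring with fluorine on all five free positions. And next to those two carbons? Each has a methylene group as its neighbour in the ring: C4 on C9, C6 on C1. C4 is joined to O5, C6 is joined to S8, and O5 is joined to S8, which closes a ring of six atoms. What else does S8 bear? You see a second oxygen, drawn with a double bond. The drawing gives S8 a defined configuration as well.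

Now look at the right-hand side. What stands there? Two separate molecules. One is the diene, a chain of four carbons running C6, C1, C9, C4, with a methylene group at each end. The other is sulfur dioxide, in which S8 bears O5 and the second oxygen, both drawn with double bonds, and S8 has no defined configuration left.

Which bonds are gone? Two bonds break: C6-S8 and C4-O5. What is new on the product side? C6-C1 rises to a double bond. C9-C4 rises to a double bond. O5-S8 rises to a double bond. C1-C9 drops to a single bond.

The two levels differ in how the energy is computed, not in the structures: the geometries are those of B3LYP-D3(BJ)/def2-SVP; reaction energies are differences between the separate, relaxed molecules of the two sides; the energies are electronic, in the gas phase. From B3LYP-D3(BJ)/def2-SVP to ωB97M-V/def2-TZVP this step's reaction energy goes from 17.6 kcal/mol to 10.6 kcal/mol: a shift of -7.0 kcal/mol. Over 326 counted steps of this class, the median shift is -5.8 kcal/mol and eight of ten fall between -6.9 kcal/mol and -4.1 kcal/mol; this step is among those counted and lies under that span. For a further step of this class, the estimate of the reaction energy at ωB97M-V/def2-TZVP is the value at B3LYP-D3(BJ)/def2-SVP less 5.8 kcal/mol, usually to within 1.7 kcal/mol (how far that span reaches from its median); what the margin covers is the shift's spread among the counted steps, not the error of either level. Worked on this step, 17.6 kcal/mol less 5.8 kcal/mol makes 11.8 kcal/mol, against 10.6 kcal/mol at ωB97M-V/def2-TZVP, 1.2 kcal/mol away, inside the margin; since the margin is the span's longer side, a step beyond the end nearer the median can still lie inside it.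

How often such an estimate holds was counted on some computed cases of the class; for further cases it may hold less often.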